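Start with what the forecaster had in front of it, and what it lacked. It saw the structures of the two molecules, the bonds that change, the level and the medium of the calculation, and what was asked. It saw no energy, no length and no bond order. You are in the same seat for the next few minutes, so look at the drawing with me.

What are the two molecules? Partner A is `CO[NH:6][NH2:9]`, which bears H6, N6, H9 and N9, and partner B is `[NH:7]=[C:4]=O`, which bears C4 and N7. In partner A the two nitrogens are joined by a single bond. N6 carries the methoxy group and H6, and N9 carries H9 and a second hydrogen. Partner B has C4 between oxygen and N7, with a double bond to each, and one hydrogen on N7. What has to happen? H6 goes from N6 to C4, and H9 goes from N9 to N7. So C4-H6 forms, N7-H9 forms, N6-H6 breaks and N9-H9 breaks. Meanwhile N6-N9 rises to a double bond and N7-C4 drops to a single bond. Count the atoms that take part: H6, C4, N7, H9, N9 and N6 make a ring of six at the transition state.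

How would somebody reason from there with no computer at hand? The forecaster reasoned that the two transfers would differ in character. It judged that the move of H6 from nitrogen to the electrophilic carbon C4 would be hydride-like. The forecaster concluded that this transfer would set the barrier. The methoxy group on N6 was thought to weaken the pull of that nitrogen on H6 and to help a little. The forecaster guessed a figure for the barrier above the complex of the two partners. It expected C4-H6 to be still long at the transition state, and it expected N6-H6 to be stretched. The forecaster judged that the transition state would be central along the path.

What does the calculation make of the same two molecules? The path runs in one stage, and the saddle point has a single imaginary frequency of 826i cm-1. Which motions carry that mode? N6-H6 makes up 44% of the stretching of the four forming and breaking bonds in the imaginary mode, and C4-H6 makes up 36% of the stretching of the four forming and breaking bonds in the imaginary mode. The two bonds around H9 supply the remainder: N7-H9 makes up 16% of the stretching of the four forming and breaking bonds in the imaginary mode, and N9-H9 makes up 4% of the stretching of the four forming and breaking bonds in the imaginary mode.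

Next, the energies. Energies are given in electronic energy at M06-2X/def2-TZVP//B3LYP-D3(BJ)/def2-SVP in the gas phase, unless something else is named, and a barrier is counted from the complex of the two partners. Which pair of frontier orbitals lies closest across the two partners? The gap from the HOMO of partner A to the LUMO of partner B at B3LYP-D3(BJ)/def2-SVP, 6.3 eV, is smaller than the gap from the HOMO of partner B to the LUMO of partner A at B3LYP-D3(BJ)/def2-SVP, 9.6 eV. What does it cost to bring the partners into the shape of the saddle point, and what comes back from their contact? The 48.9 kcal/mol of electronic energy to distort partner A, the 32.7 kcal/mol of electronic energy to distort partner B and the electronic interaction energy of -43.1 kcal/mol between them add up to the barrier of 38.5 kcal/mol in electronic energy above the separated molecules at B3LYP-D3(BJ)/def2-SVP in the gas phase. Where does the step end? The path closes with a reaction energy in electronic energy between the minima at the two ends of the path at M06-2X/def2-TZVP//B3LYP-D3(BJ)/def2-SVP in the gas phase that comes to -6.6 kcal/mol. And the height of the saddle point above the complex? The calculation arrives at a 55.6 kcal/mol barrier in electronic energy above the complex of the two partners at M06-2X/def2-TZVP//B3LYP-D3(BJ)/def2-SVP in the gas phase. The blind forecast of 30.0 kcal/mol for the barrier in electronic energy above the complex of the two partners at M06-2X/def2-TZVP//B3LYP-D3(BJ)/def2-SVP in the gas phase lies 25.6 kcal/mol under the calculated value.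

Now go to the geometry, and take the bond that forms on carbon. Compare C4-H6 at 1.12 Å at the product end of the path with C4-H6 at 1.30 Å at the transition state. The forecast of 1.40 Å for C4-H6 is 0.10 Å longer than the calculated value and counts as a hit. H6 leaves N6, and the calculation takes that bond from N6-H6 at 1.02 Å at the reactant end of the path to N6-H6 at 1.41 Å at the transition state. The forecast of 1.30 Å for N6-H6 is 0.11 Å shorter than the calculated value. And around H9? The saddle point holds N9-H9 at 1.09 Å and N7-H9 at 1.63 Å.

Lengths are one measure, bond orders another. The bond orders are of Wiberg's kind, in the IAO basis and the charges are IAO charges, at B3LYP-D3(BJ)/def2-SVP. The two heavy-atom bonds show a bond order of 1.31 for N6-N9 at the transition state and a bond order of 1.61 for N7-C4. Where do the bonds to the two hydrogens stand? C4-H6 has covered 55% of the way to its product bond order, and N6-H6 has covered 56% of the way to its product bond order. For H9, N9-H9 has covered 25% of the way to its product bond order, and N7-H9 has covered 23% of the way to its product bond order. On average the four forming and breaking bonds stand at 40% of their change in bond order. The blind forecast that the transition state would be central does not hold: the transition state is early.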